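On seeing `COC(=O)[c:9]1oc(=O)[cH:8][cH:3][cH:5]1.C[C:4]#[CH:7]>>COC(=O)[C@:9]12OC(=O)[C@H:8]([CH:3]=[CH:5]1)[CH:7]=[C:4]2C`, the forecaster reasoned that the pyrone ring would offer the four carbons C9, C5, C3 and C8 as a diene to the triple bond between C4 and C7.

As drawn, from left to right, this step is a Diels-Alder reaction of a 2-pyrone with an alkyne.

Partner A is `COC(=O)[c:9]1[cH:5][cH:3][cH:8]c(=O)o1`, which bears C3, C5, C8 and C9, and partner B is `[CH:7]#[C:4]C`, which bears C4 and C7.

Which bonds must change? C8-C7 and C9-C4 are the two bonds that form. C3-C5 rises to a double bond, while C8-C3 and C5-C9 each drop to a single bond and C7-C4 drops from a triple to a double bond. C9 carries the ester group and the ring oxygen, C8 stands next to the lactone carbonyl, C4 carries the methyl group, and C7 is the terminal carbon of the alkyne. The product is bicyclic, a six-membered carbon ring bridged by the lactone.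

How high should the climb be? The forecaster judged partner A to be electron-poor, with the ring oxygen, the lactone carbonyl and the ester group all pulling density out of the diene. It thought the methyl group of partner B a weak donor, and it reasoned that the electronic match would be poor. The triple bond would have to bend, and the ring would have to give up its partial delocalization. The forecaster concluded that these costs would lead to one figure for the barrier above the separated molecules.

Would the two forming bonds be equal? The forecaster expected them to differ. It reasoned that C9 would become a fully substituted bridgehead facing the substituted carbon C4, and it judged that pairing electronically mismatched. C9-C4 should therefore be the longer bond at the transition state. The forecaster argued that C8 and C7 would meet with less hindrance and form the shorter bond.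

Where on the path should the transition state stand? Both distances should lie short of full formation yet away from the reactant separation. The forecaster concluded that the transition state would be central.

How does the path run in the calculation? The path runs in one stage, through a transition state with a single imaginary frequency of 496i cm-1. C8-C7 makes up 54% of the stretching of the two forming bonds in the imaginary mode, and C9-C4 makes up 46% of the stretching of the two forming bonds in the imaginary mode.

How long are the forming bonds at that point? The optimised structure has C8-C7 measuring 2.12 Å at the transition state. The forecast of 2.18 Å for C8-C7 was 0.06 Å too long, which counts as a hit.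

The other new bond shows C9-C4 measuring 2.35 Å. The forecast of 2.40 Å for C9-C4 was 0.05 Å too long, which counts as a hit. For scale, the calculation has C8-C7 measuring 1.52 Å at the product end of the path and C9-C4 measuring 1.54 Å.

The state of the bonds comes next. By bond order is meant the Wiberg bond order in the IAO basis, by charge the IAO charge, at B3LYP-D3(BJ)/def2-SVP. The two new bonds stand at a C8-C7 bond order of 0.39 at the transition state and a C9-C4 bond order of 0.28. Within the ring, the framework shows a C3-C5 bond order of 1.47, a C8-C3 bond order of 1.35 and a C5-C9 bond order of 1.36. Between the alkyne carbons stands a C7-C4 bond order of 2.43. C8-C7 has made 39% of its change in bond order, and C9-C4 has made 30% of its change in bond order. The two forming bonds have made 34% of their change in bond order on average. The blind forecast that the transition state would be central does not hold: this is an early transition state.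

What does it cost to bring the two partners into this geometry? What follows is electronic energy with zero-point energy at ωB97M-V/def2-TZVP on geometries from B3LYP-D3(BJ)/def2-SVP in the gas phase wherever nothing else is named, with each barrier counted from the separated molecules. The 20.1 kcal/mol of electronic energy to distort partner A, the 14.5 kcal/mol of electronic energy to distort partner B and the electronic interaction energy of -16.3 kcal/mol between them add up to the barrier of 18.3 kcal/mol in electronic energy above the separated molecules at B3LYP-D3(BJ)/def2-SVP in the gas phase.

What does the whole step release or demand? Across the step, the calculation arrives at a reaction energy in electronic energy with zero-point energy between the separate, relaxed molecules of the two sides at ωB97M-V/def2-TZVP//B3LYP-D3(BJ)/def2-SVP in the gas phase that comes to -32.9 kcal/mol.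

What does a surrounding continuum do to the climb? Going from the gas phase to the SMD (solvation model based on density) continuum model of toluene at B3LYP-D3(BJ)/def2-SVP, in electronic energy, raises the barrier, counted from the separated molecules, by 1.1 kcal/mol. Going from the gas phase to the SMD (solvation model based on density) continuum model of acetonitrile at B3LYP-D3(BJ)/def2-SVP, in electronic energy, raises the barrier, counted from the separated molecules, by 1.5 kcal/mol.

How high is the climb across the methods? Keeping the structures of the saddle point and of the minima on both sides as B3LYP-D3(BJ)/def2-SVP gave them, the barrier in electronic energy with zero-point energy above the separated molecules in the gas phase is 19.5 kcal/mol at B3LYP-D3(BJ)/def2-SVP, 28.9 kcal/mol at B3LYP/6-31G(d), 19.0 kcal/mol at B3LYP-D3(BJ)/6-31G(d), 24.3 kcal/mol at M06-2X/def2-TZVP and 24.2 kcal/mol at ωB97M-V/def2-TZVP. The blind forecast of 29.0 kcal/mol for the barrier in electronic energy with zero-point energy above the separated molecules at ωB97M-V/def2-TZVP//B3LYP-D3(BJ)/def2-SVP in the gas phase was 4.8 kcal/mol too high.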